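Let us put the step on the board: `COc1cccc([C:3]2=[C:8](C#N)[C@H:7]3O[C@@H:5]2[CH:9]=[CH:2]3)c1>>COc1cccc([C:3]#[C:8]C#N)c1.o1[cH:7][cH:2][cH:9][cH:5]1`.

The forecaster reasoned from the furan on the right of the arrow: that ring would regain a stabilization given up inside the bicyclic reactant.

The step drawn here, read from left to right, is a retro-Diels-Alder loss of an alkyne from a 7-oxanorbornadiene to a furan.

Before we go on, we should read the drawing with care. On the left we have a six-membered carbon ring bridged by one oxygen atom. The bridge spans C5 and C7, and each of these two carbons carries one hydrogen. C7 is joined to C8 and C2, while C5 is joined to C3 and C9. C3 carries the methoxyphenyl group, C8 carries the cyano group, and these two carbons share a double bond. A second double bond joins C9 and C2.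

Now we follow the arrow. Two bonds break, C7-C8 and C5-C3. C3-C8 rises to a triple bond, and that gives us the alkyne on the right. C7-C2 and C9-C5 each rise to a double bond, and C2-C9 drops to a single bond. The oxygen then stands in a five-membered ring, which is the furan.

Back to the forecaster, who looked to the other fragment as well. The alkyne would be conjugated from end to end, and that should stabilize the product side. The forecaster concluded that the climb should be comparatively easy.

What about the two breaking bonds? The forecaster argued that they should be unequally advanced. It reasoned that the cyano group should stabilize negative charge at C8. C7-C8 should therefore be the more broken of the two, and C5-C3 should trail it at the shorter distance. The forecaster pictured both bonds stretched beyond a single bond and short of separation. It judged the transition state central because neither the furan ring nor the alkyne would be finished there.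

Now we turn to the calculation, and we need one convention on the board first: unless something else is named, an energy here is a free energy (low modes after Grimme, 1 M) at ωB97M-V/def2-TZVP on geometries from B3LYP-D3(BJ)/def2-SVP in the gas phase, and a barrier is counted from the minimum at the reactant end of the path.

How high is the climb? The calculation gives a barrier in free energy (low modes after Grimme, 1 M) above the minimum at the reactant end of the path at ωB97M-V/def2-TZVP//B3LYP-D3(BJ)/def2-SVP in the gas phase that comes to 36.8 kcal/mol. The blind forecast of 27.0 kcal/mol for the barrier in free energy (low modes after Grimme, 1 M) above the minimum at the reactant end of the path at ωB97M-V/def2-TZVP//B3LYP-D3(BJ)/def2-SVP in the gas phase lies 9.8 kcal/mol under the calculated value.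

For the step as a whole we write down a reaction energy in free energy (low modes after Grimme, 1 M) between the minima at the two ends of the path at ωB97M-V/def2-TZVP//B3LYP-D3(BJ)/def2-SVP in the gas phase that comes to 8.4 kcal/mol.

Let us move on to the geometry, starting on the left of the arrow. The optimised structure has C7-C8 measuring 1.56 Å at the reactant end of the path and C5-C3 measuring 1.56 Å.

The path then crests at a structure with a single imaginary frequency of 451i cm-1. On the cyano side we read C7-C8 measuring 2.27 Å at the transition state, and the forecast of 2.26 Å for C7-C8 is 0.01 Å shorter than the calculated value and counts as a hit. On the side of the methoxyphenyl group stands C5-C3 measuring 2.05 Å. The forecast of 2.10 Å for C5-C3 is 0.05 Å longer than the calculated value and counts as a hit.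

We can also watch the motion itself. Of the stretching of the two breaking bonds in the imaginary mode, C7-C8 makes up 39%, and of the stretching of the two breaking bonds in the imaginary mode, C5-C3 makes up 61%.

How far have the bonds come? We need a second convention for that question: bond orders are Wiberg bond orders in the IAO basis and charges are IAO charges, at B3LYP-D3(BJ)/def2-SVP.

For the two breaking bonds, the calculation shows C7-C8 with a bond order of 0.31 at the transition state and C5-C3 with a bond order of 0.44. Around the rest of the cycle we find C7-C2 with a bond order of 1.33, C9-C5 with a bond order of 1.27 and C3-C8 with a bond order of 2.14. Beside these stands C2-C9 with a bond order of 1.55.

Let us write the progress next to the drawing. C7-C8 has covered 67% of the way to its product bond order, and C5-C3 has covered 54% of the way to its product bond order. On average the two breaking bonds stand at 60% of their change in bond order. Along the path the bonds change in one stage. The blind forecast that the transition state would be central does not hold: the saddle point is late.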